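What does the eye catch in `C=[C:5]([NH:2]N)[C:6](C)(C)[CH:4]=O>>C=[C:5]=[C:6](C)C.N[NH:2][CH:4]=O`? The forecaster thought of a fragmentation: a formyl group should pass from a quaternary carbon to a hydrazine nitrogen, and the remaining carbon skeleton should leave as an allene.

What can the drawing itself settle? It settles the connections. N2 is bonded to C5, C5 to C6, and C6 carries C4, the formyl carbon, along with two methyl groups. C5 also carries a methylene end, and N2 carries a second nitrogen. Between the two sides of the arrow, N2-C4 forms, C6-C4 breaks and N2-C5 breaks, while C6-C5 rises to a double bond. The reacting atoms form a ring of four atoms at the transition state.

What would such a ring cost? The forecaster reasoned that a four-centre passage would need help from its substituents. The forecaster argued that the lone pair of N2 could add to C4 through the low-lying antibonding orbital of the carbonyl. The two methyl groups on C6 should ease the stretching of the bond to C4. The second nitrogen was thought to make N2 more nucleophilic. The forecaster judged that breaking a carbon-carbon bond and a carbon-nitrogen bond in one cyclic step would still cost something. The forecaster expected C6-C4 to be well stretched at the transition state, and it expected N2-C5 to be somewhat less advanced. The forecaster reasoned that bond making and bond breaking should be roughly synchronous, and it concluded that the transition state should lie centrally.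

A sceptic needs to know what any energy here stands on. What follows is electronic energy at ωB97M-V/def2-TZVP on geometries from B3LYP-D3(BJ)/def2-SVP in the gas phase wherever nothing else is named, with each barrier counted from the minimum at the reactant end of the path. How high, then, is the saddle point? The barrier in electronic energy above the minimum at the reactant end of the path in the gas phase, always with the saddle point and the minima on both sides as optimised at B3LYP-D3(BJ)/def2-SVP, comes to 61.3 kcal/mol at B3LYP-D3(BJ)/def2-SVP, 66.2 kcal/mol at M06-2X/def2-TZVP and 66.2 kcal/mol at ωB97M-V/def2-TZVP. The blind forecast of 38.0 kcal/mol for the barrier in electronic energy above the minimum at the reactant end of the path at ωB97M-V/def2-TZVP//B3LYP-D3(BJ)/def2-SVP in the gas phase lies 28.2 kcal/mol under the calculated value.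

And how do the two ends of the path compare? The calculation places between them an 11.9 kcal/mol reaction energy in electronic energy between the minima at the two ends of the path at ωB97M-V/def2-TZVP//B3LYP-D3(BJ)/def2-SVP in the gas phase. How many stages does the climb pass through? The path has a single stage.

Next comes the geometry, beginning with the carbon-carbon bond that has to go. The calculation has C6-C4 at 1.53 Å at the reactant end of the path and then C6-C4 at 2.14 Å at the transition state. The forecast of 2.05 Å for C6-C4 is 0.09 Å shorter than the calculated value and counts as a hit.

What of the carbon-nitrogen bond that has to go? The optimised structures give N2-C5 at 1.40 Å at the reactant end of the path and then N2-C5 at 1.93 Å at the transition state. The forecast of 1.95 Å for N2-C5 is 0.02 Å longer than the calculated value and counts as a hit.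

The new bond needs its own measure. Computed values are N2-C4 at 1.51 Å and then N2-C4 at 1.36 Å at the product end of the path.

A second measure helps with how much of each bond remains at the saddle point. By bond order is meant the Wiberg bond order in the IAO basis, by charge the IAO charge, at B3LYP-D3(BJ)/def2-SVP. Read that way, the transition state carries a bond order of 0.85 for N2-C4 at the transition state, a bond order of 0.32 for C6-C4 and a bond order of 0.42 for N2-C5. The remaining bond to ask about is C6-C5, with a bond order of 1.34 for C6-C5. The bond order of N2-C5 at the transition state, 0.42, is larger than that of C6-C4, 0.32.

How far has each bond come? N2-C4 has covered 68% of the way to its product bond order at the transition state. C6-C4 has covered 65% of the way to its product bond order, and N2-C5 has covered 63% of the way to its product bond order. Do any of them keep pace with one another? N2-C4 and N2-C5 are about equally far along at the transition state, and along the path C6-C4 and N2-C5 change together. One figure remains for the three bonds as a group. The three forming and breaking bonds have made 66% of their change in bond order on average at the transition state.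

That leaves the look of the transition state. The blind forecast that the transition state would be central does not hold: this is a late transition state.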